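`CC/[CH:5]=[CH:1]/[CH:7]=[CH2:3].NC(=O)[CH:2]=[CH2:4]>>CC[C@@H:5]1[CH:1]=[CH:7][CH2:3][CH2:4][C@H:2]1C(N)=O`

`FC(F)(F)/[CH:5]=[CH:1]/[CH:7]=[CH2:3].NC(=O)[CH:2]=[CH2:4]>>NC(=O)[C@H:2]1[C@H:5](C(F)(F)F)[CH:1]=[CH:7][CH2:3][CH2:4]1`

Taken from left to right as drawn, each of the two reactions is a Diels-Alder reaction.

Both reactions have the same partner on the left-hand side, acrylamide, with its double bond C4-C2, a methylene end at C4 and the carbamoyl group on C2. Each also has, on that side, an open chain of four carbons, C5, C1, C7 and C3, with the double bonds C1-C5 and C3-C7 and a methylene end at C3. The right-hand side of each reaction is one molecule, built on a six-membered ring that runs through C5, C1, C7, C3, C4 and C2 and closes back to C5. That ring has two bonds that the left-hand side lacks: C3-C4 forms between the two methylene ends, and C5-C2 forms between the carbons that carry the changed group and the carbamoyl group. C1-C5, C3-C7 and C4-C2 each drop to a single bond, and C7-C1 rises to a double bond. The one group changed is the substituent on C5: ethyl in the ethyl member, trifluoromethyl in the trifluoromethyl member. On both sides it sits directly on C5, an atom whose bonds change; on the right-hand side, C5 is also bonded to C2.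

Structures are not part of the comparison: reactants and products are those optimised at B3LYP-D3(BJ)/def2-SVP for both levels; lower means further towards the negative; at 1.0 kcal/mol or less apart, two reaction energies are too close to call; for both members the reaction energy is taken between the separate, relaxed molecules of the two sides, right-hand side less left-hand side; neither the kind of energy nor the medium changes: each number is an electronic reaction energy in the gas phase.

At M06-2X/def2-TZVP, -43.5 kcal/mol is computed as the reaction energy of the ethyl member, -47.2 kcal/mol as that of the trifluoromethyl member: the trifluoromethyl member is lower in reaction energy by 3.7 kcal/mol.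

At ωB97M-V/def2-TZVP the ethyl member shows a reaction energy of -45.7 kcal/mol, the trifluoromethyl member one of -49.0 kcal/mol; the trifluoromethyl member's reaction energy is the lower of the two, by 3.3 kcal/mol.

The trifluoromethyl member's reaction energy less the ethyl member's equals the energy of an exchange on paper, in which the trifluoromethyl member's reaction runs forwards and the ethyl member's backwards.

The shifts from M06-2X/def2-TZVP to ωB97M-V/def2-TZVP are -2.2 kcal/mol (the ethyl member) and -1.8 kcal/mol (the trifluoromethyl member): the difference goes from -3.7 kcal/mol to -3.3 kcal/mol, a change of 0.4 kcal/mol.

For 4,009 counted pairs from 4,235 reactions of the class, a pair's difference changes by a median of 0.2 kcal/mol, against 2.5 kcal/mol for a reaction energy alone, both as sizes; in eight pairs out of ten the change is 0.4 kcal/mol or less; of 2,402 pairs with a lower member at M06-2X/def2-TZVP, that member is still the lower at ωB97M-V/def2-TZVP in 2,297, the other one in none, and the call is too close in 105; the pairs counted for the class include this pair.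

If a further pair from the class is to be judged, no correction is applied: the difference at M06-2X/def2-TZVP is taken over at ωB97M-V/def2-TZVP, and eight times out of ten that misses by 0.4 kcal/mol or less; the lower member stays the lower in 2,297 of 2,402 pairs that can be ranked; for a single reaction energy the median shift is 2.5 kcal/mol: at least twice a difference's 0.2 kcal/mol; the 0.4 kcal/mol reflects how the differences scatter, not how accurate either level is.

The rule, applied to this pair, misses by 0.4 kcal/mol, within the 0.4 kcal/mol allowed; the trifluoromethyl member stays the lower member, at M06-2X/def2-TZVP and at ωB97M-V/def2-TZVP.

How often such an estimate holds was counted on some computed cases of the class; for further cases it may hold less often.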